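`O=[C:5]1[CH2:7][C:6](F)(F)[CH2:9]1`

A carbonyl oxygen sits on C5 and two fluorine atoms sit on C6, while C7 and C9 are methylene groups, each bonded to both of these carbons. The reactant `O=[C:5]1[CH2:7][C:6](F)(F)[CH2:9]1` is a four-membered ring of carbon atoms. C6 stands across the ring from C5, and C7 stands across the ring from C9. Written out, the step is `O=[C:5]1[CH2:7][C:6](F)(F)[CH2:9]1>>O=[C:5]=[CH2:7].F[C:6](F)=[CH2:9]`.

The step drawn here, read from left to right, is a [2+2] cycloreversion of a cyclobutanone to a ketene and an alkene.

The drawing names two bonds that break, C7-C6 and C9-C5, and these two share no atom. C7 stays on C5, and C9 stays on C6. The fragment with C5 and C7 keeps the oxygen and gives `O=[C:5]=[CH2:7]`, where C7-C5 rises to a double bond. The fragment with C6 and C9 keeps both fluorine atoms and gives `F[C:6](F)=[CH2:9]`, where C6-C9 rises to a double bond. Each of the two fragments holds two carbon atoms. The carbon-oxygen double bond on C5 is drawn on both sides of the arrow.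

That leaves the path itself to follow, from the reactant end onward, and two conventions come with it. The level is B3LYP-D3(BJ)/def2-SVP in the gas phase, the energies are given in electronic energy and a barrier is counted from the minimum at the reactant end of the path, unless something else is named. The bond orders are of Wiberg's kind, in the IAO basis. The bonds to look at are C7-C6 and C9-C5: the point at 1% of the stretch of the path in which the bonds change has an electronic energy at B3LYP-D3(BJ)/def2-SVP in the gas phase of 17.3 kcal/mol above the minimum at the reactant end of the path, with 1.72 Å for C7-C6 (bond order 0.88), 1.54 Å for C9-C5 (0.94).

Two bonds break in this step. Do C7-C6 and C9-C5 break together or one after the other? Along the path C7-C6 changes before C9-C5. The path has a single stage.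

At which point of the stretch does each bond reach the middle of its change? C7-C6 reaches half of its change at 45% of the stretch of the path in which the bonds change, and C9-C5 reaches half of its change at 68% of that stretch.

Where does the transition state lie on that stretch? 60% of that stretch lies before the transition state.

How far have C7-C6 and C9-C5 come at that saddle point? Early or late is judged here by the bond orders: on average the two breaking bonds have come 54% of their way at the transition state (early under 40%, late over 60%), which makes it central; the place on the way, in per cent of the stretch, is a second measure.

Which of the two has come further there? At the transition state, C9-C5 is less advanced than C7-C6.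

How high does the transition state stand? The calculation finds a 54.7 kcal/mol barrier above the minimum at the reactant end of the path, in electronic energy at B3LYP-D3(BJ)/def2-SVP in the gas phase. A second level of theory on the same geometry gives a 61.2 kcal/mol barrier above the minimum at the reactant end of the path, in electronic energy at ωB97M-V/def2-TZVP//B3LYP-D3(BJ)/def2-SVP in the gas phase.

Back to C7-C6 and C9-C5: the point at 100% of the stretch of the path in which the bonds change has an electronic energy at B3LYP-D3(BJ)/def2-SVP in the gas phase of 36.6 kcal/mol above the minimum at the reactant end of the path, with 2.85 Å for C7-C6 (bond order 0.01), 2.38 Å for C9-C5 (0.09).

At 100% of that stretch the path is not yet at its end: the energy there lies 10.0 kcal/mol above the minimum at the product end of the path. The step as drawn carries a reaction energy of 26.6 kcal/mol between the minima at the two ends of the path, in electronic energy at B3LYP-D3(BJ)/def2-SVP in the gas phase.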